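`COC[C:2]1=[C:6](C)[CH2:3][N:4]=[N:9][CH2:1]1`

In the reactant, the ring carbons C2 and C6 carry the substituents. C2 bears a methoxymethyl group, whose methylene carbon is bonded to C2 and to an ether oxygen, and that oxygen carries a methyl group. C6 bears a methyl group. Next to these two carbons stand two ring methylene groups, C1 on C2 and C3 on C6, and each of them is bonded to one ring nitrogen: C1 to N9 and C3 to N4. The two nitrogens bear no hydrogen and no substituent. The reaction as drawn is `COC[C:2]1=[C:6](C)[CH2:3][N:4]=[N:9][CH2:1]1>>COC[C:2]([C:6](C)=[CH2:3])=[CH2:1].[N:4]#[N:9]`. As drawn, from left to right, this step is a retro-Diels-Alder loss of dinitrogen from a 3,6-dihydropyridazine to a diene. The reactant is a neutral six-membered ring that runs C1, C2, C6, C3, N4, N9 and back to C1. Two double bonds are drawn in this ring: C6-C2 between the substituted carbons and N9-N4 between the nitrogens. In this step, C3-N4 breaks and C1-N9 breaks, which opens the ring on both sides of the nitrogen pair. N9-N4 rises to a triple bond. C6-C2 drops to a single bond. C3-C6 rises to a double bond, and C2-C1 rises to a double bond. The chain of four carbons C1, C2, C6 and C3 stays connected throughout, and neither substituent takes part in these changes. The organic product is an open-chain diene whose two double bonds end in the methylene carbons C1 and C3, with the methoxymethyl group on C2 and the methyl group on C6. N4 and N9 leave as dinitrogen, each bonded to the other alone. The geometries come from B3LYP-D3(BJ)/def2-SVP; the barriers, electronic energies in the gas phase, count from the reactant at its lowest located minimum. Between B3LYP-D3(BJ)/def2-SVP and ωB97M-V/def2-TZVP this step's barrier moves by +3.7 kcal/mol: from 11.1 kcal/mol to 14.8 kcal/mol. Among the 326 steps of its class computed alike the median move is +3.3 kcal/mol; between +2.5 kcal/mol and +4.4 kcal/mol lie eight of ten: this step lies inside that span. Add the class's median to a barrier at B3LYP-D3(BJ)/def2-SVP: in eight of ten or more of these steps the sum lay within 1.1 kcal/mol of the barrier at ωB97M-V/def2-TZVP; on a next step of the class allow for as much. For this step too the sum came within the allowance: 14.4 kcal/mol, 0.4 kcal/mol from its barrier at ωB97M-V/def2-TZVP.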